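In `C[O:9][CH2:3][C@@H:5](C)[OH:7]>>C[O:9][C@@H:5](C)[CH2:3][OH:7]` the two reacting carbons are neighbours: C3 is a methylene carbon bearing the methoxy oxygen O9, and C5 bears the hydroxyl oxygen O7, a methyl group and one hydrogen. The bonds that change in this step: two carbon-oxygen bonds form and two carbon-oxygen bonds break; the members of its class, steps that start from one molecule, drawn from two public data sets and recomputed here, share this pattern. Of a structure only the changing bonds, and which of them have an atom in common, decide on membership; 9 non-hydrogen atoms is the largest member's size. The reactant is a secondary alcohol with a methyl ether on the neighbouring carbon, in a chain of three carbons. O9 bears a methyl group beside its bond to C3, and O7 bears one hydrogen beside its bond to C5. C3-O9 breaks and C5-O7 breaks, each oxygen leaving its carbon for the other one. At the saddle point C3, C5, O7 and O9 form a ring of four atoms. C5-O9 forms and C3-O7 forms, and in the product C5 now bears the methoxy group beside its methyl group and hydrogen, while C3, with its two hydrogens, now bears the hydroxyl group. The product is a primary alcohol with a methyl ether on the neighbouring carbon. Counted from the minimum at the reactant end of the path: electronic energies, gas phase, geometries from B3LYP-D3(BJ)/def2-SVP throughout. The barrier of this step: 87.0 kcal/mol at B3LYP-D3(BJ)/def2-SVP; 89.3 kcal/mol at ωB97M-V/def2-TZVP; the move, +2.3 kcal/mol. That move has a median of +3.4 kcal/mol in its class (127 steps computed alike) and runs from +0.9 kcal/mol to +5.3 kcal/mol in eight of ten: this step lies inside that span. Take the barrier at B3LYP-D3(BJ)/def2-SVP of a next step computed alike and add the median of its class; the barrier at ωB97M-V/def2-TZVP should lie within 2.5 kcal/mol of that: in the class itself that held for eight of ten or more of the steps. With nothing added this step's barriers at B3LYP-D3(BJ)/def2-SVP and at ωB97M-V/def2-TZVP lie 2.3 kcal/mol apart; the class's median added gives a sum of 90.4 kcal/mol, 1.1 kcal/mol away: within the allowance. This step is itself among the 127 steps counted.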